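`C[NH:4]C.N/[N:1]=[N:9]\O`

I start with the bonds. N4-H4 breaks. N4-N1 forms. H4-N9 forms. The drawn double bond N9-N1 drops to a single bond.

Now the molecules. The amine is `C[NH:4]C`. N4 carries two methyl groups and H4. Its partner is `N/[N:1]=[N:9]\O`. N1 carries an amino group. N9 carries a hydroxyl group. The product is `C[N:4](C)[N:1](N)[NH:9]O`. There N4 is bonded to N1, and the former H4 sits on N9. I read this as an addition of the N4-H4 bond across N1 and N9.

Which atoms take part at the saddle point? N4, H4, N9 and N1. At the transition state the reacting atoms form a ring of four atoms.

The saddle point and the minima on both sides were optimised at B3LYP-D3(BJ)/def2-SVP in the gas phase. Every other level here is a single point on those geometries.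

Now I need an energy, and I fix the convention once: what follows is electronic energy at B3LYP-D3(BJ)/def2-SVP in the gas phase wherever nothing else is named, with each barrier counted from the separated molecules.

How high is the climb at the geometry's own level? The calculation finds a barrier in electronic energy above the separated molecules at B3LYP-D3(BJ)/def2-SVP in the gas phase that comes to 56.8 kcal/mol.

What does the next level say for the same saddle point? I take the levels one name at a time. Computed there is a barrier in electronic energy above the separated molecules at M06-2X/def2-TZVP//B3LYP-D3(BJ)/def2-SVP in the gas phase that comes to 69.7 kcal/mol. As for the shift, going from B3LYP-D3(BJ)/def2-SVP to M06-2X/def2-TZVP//B3LYP-D3(BJ)/def2-SVP, in electronic energy in the gas phase, raises the barrier, counted from the separated molecules, by 13.0 kcal/mol.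

One level remains. What is the barrier there? The single points yield a barrier in electronic energy above the separated molecules at ωB97M-V/def2-TZVP//B3LYP-D3(BJ)/def2-SVP in the gas phase that comes to 69.4 kcal/mol. Against the geometry's own level, going from B3LYP-D3(BJ)/def2-SVP to ωB97M-V/def2-TZVP//B3LYP-D3(BJ)/def2-SVP, in electronic energy in the gas phase, raises the barrier, counted from the separated molecules, by 12.6 kcal/mol.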